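What happens to the bonds in the step `C[Si](C)(C)[C:3]#[N+:8][O-:4].C[C:2](F)=[CH2:7]>>C[Si](C)(C)[C:3]1=[N:8][O:4][CH2:7][C@:2]1(C)F`, and what barrier does the calculation find for it?

The bonds to be made are C3-C2 and O4-C7, so two bonds form. C3-N8 drops to a double bond, and C2-C7 drops to a single bond. N8-O4 is drawn as a single bond on both sides of the arrow.

The nitrile oxide `C[Si](C)(C)[C:3]#[N+:8][O-:4]` is a chain of three atoms, C3, N8 and O4. A trimethylsilyl group stands on C3, a triple bond joins C3 to N8, and the formal charges are drawn as positive on N8 and negative on O4. The alkene `[CH2:7]=[C:2](C)F` has its double bond between C2 and C7. C2 carries a methyl group and the fluorine, and C7 is the methylene end.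

The two ends of the chain each take one alkene carbon: C3 is joined to C2 and O4 to C7, so a ring closes. C3 starts with a triple bond to N8 and a single bond to silicon; in the product it has a double bond to N8, the same bond to silicon and a single bond to C2. O4 starts with one bond, to N8, and ends with two, to N8 and C7. C7 keeps its two hydrogens and ends with single bonds to C2 and O4.

The product `C[C@:2]1(F)[CH2:7][O:4][N:8]=[C:3]1[Si](C)(C)C` has a five-membered ring, running C3, N8, O4, C7, C2, and it is drawn with no formal charges. C2 now bears four different groups and is a stereocentre, drawn with one configuration.

C3-C2 and O4-C7 form in the same step, through one saddle point. There the reacting atoms make a ring of five atoms.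

Energies are electronic, at B3LYP-D3(BJ)/def2-SVP; the barrier is counted from the complex of the two partners; each number in a solvent rests on single points at the gas-phase geometries and is set against the gas phase; 0.5 kcal/mol or less counts as about the same.

The calculation finds a barrier of 29.0 kcal/mol in the gas phase.

With the conductor-like model, acetonitrile raises the barrier by 0.1 kcal/mol; toluene leaves it unchanged to the tenth of a kcal/mol: both count as about the same as in the gas phase.

With SMD, acetonitrile lowers the barrier by 0.4 kcal/mol; toluene lowers it by 0.2 kcal/mol: both count as about the same as in the gas phase.

The conductor-like model and SMD lie within 0.5 kcal/mol of each other in the barrier, for each solvent.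

The trimethylsilyl group stays on C3 and the fluorine on C2 throughout the step.

Charges are IAO charges.

The labelled atoms are C3, N8 and O4 of the nitrile oxide and C2 and C7 of the alkene; at them C3-C2 and O4-C7 form, C3-N8 drops to a double bond and C2-C7 drops to a single bond.

At the transition state the labelled atoms bear 0.38 e less charge, signs aside, than at the reactant end of the path.

Take 100 steps computed alike whose labelled atoms bear over 0.10 e less charge, signs aside, at the transition state: acetonitrile in the conductor-like model lowers the barrier in 31 of them, leaves it about the same in 36 and raises it in 33; this step is among the 36 with about the same barrier; in SMD acetonitrile leaves this step's barrier about the same.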